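`O=[N+]([O-])c1ccc([SiH2:2][CH2:4][C:1]#[N:5])cc1`

Silicon, labelled Si2, carries two hydrogens and a benzene ring, and that ring bears a nitro group on the carbon across from the one bonded to Si2. The fourth bond of Si2 runs to C4, a methylene carbon. Next to C4 stands C1, the carbon of a cyano group, and N5 is the nitrogen of that group. The reaction as drawn is `O=[N+]([O-])c1ccc([SiH2:2][CH2:4][C:1]#[N:5])cc1>>O=[N+]([O-])c1ccc([SiH2:2][N:5]=[C:1]=[CH2:4])cc1`. On the right Si2 keeps its two hydrogens and its ring, while its fourth bond now runs to N5. C4 stands there as a methylene end, joined by a double bond to C1, and C1 is joined by a double bond to N5. At silicon, Si2-N5 forms and Si2-C4 breaks. The chain between them is redrawn too: C4-C1 is single on the left and double on the right, and C1-N5 is triple on the left and double on the right. In the reactant N5 stands three bonds away from Si2, so the new bond joins the two ends of a chain of four atoms. C4 carries two hydrogens on both sides, so no hydrogen moves in the step. The nitro group and the ring are drawn alike on both sides.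

The step drawn here, read from left to right, is a 1,3 shift of silicon from carbon to nitrogen in alpha-silyl nitriles. The path has a single stage. The level here is B3LYP-D3(BJ)/def2-SVP in the gas phase and the kind of energy electronic energy, save where another is named; a barrier is measured from the minimum at the reactant end of the path. The charges are IAO charges and the bond orders are of Wiberg's kind, in the IAO basis. For Si2 with its two partners N5 and C4, the point at 2% of the stretch of the path in which the bonds change has an electronic energy at B3LYP-D3(BJ)/def2-SVP in the gas phase of 20.7 kcal/mol above the minimum at the reactant end of the path, with 2.83 Å for Si2-N5 (bond order 0.04), 1.94 Å for Si2-C4 (0.76).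

Where does the transition state lie? The transition state is reached at 40% of the stretch of the path in which the bonds change. How far does Si2 stand from N5 and from C4 there? The point at 40% of the stretch of the path in which the bonds change has an electronic energy at B3LYP-D3(BJ)/def2-SVP in the gas phase of 53.3 kcal/mol above the minimum at the reactant end of the path, with 2.21 Å for Si2-N5 (bond order 0.25), 2.39 Å for Si2-C4 (0.26). How far have the bond changes come at the transition state? Judged by how far the bond changes have come at the transition state, 50% on average (under 40% early, over 60% late), the transition state is central; the per cent of the stretch says where it lies on the way, which is another measure. How high is the transition state? The path has a barrier in electronic energy above the minimum at the reactant end of the path at B3LYP-D3(BJ)/def2-SVP in the gas phase that comes to 53.3 kcal/mol. Beside it stands a barrier in electronic energy above the minimum at the reactant end of the path at ωB97M-V/def2-TZVP//B3LYP-D3(BJ)/def2-SVP in the gas phase that comes to 50.3 kcal/mol.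

Then, for Si2 with N5 and C4, the point at 76% of the stretch of the path in which the bonds change has an electronic energy at B3LYP-D3(BJ)/def2-SVP in the gas phase of 27.7 kcal/mol above the minimum at the reactant end of the path, with 1.84 Å for Si2-N5 (bond order 0.70), 2.99 Å for Si2-C4 (0.04). The point at 76% of that stretch is not the path's end: its energy stands 20.4 kcal/mol above the minimum at the product end of the path. The step has a reaction energy of 7.3 kcal/mol in electronic energy between the minima at the two ends of the path at B3LYP-D3(BJ)/def2-SVP in the gas phase.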